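Notes to self on this allylic shift. Start with the reactant as drawn, `COC(=O)c1ccc([C@H:8]([CH:1]=[CH2:9])[O:2][C:6]#[N:5])cc1`. C8 is the busy carbon: it bears one hydrogen, O2 of the cyanate group, a benzene ring with a methyl ester in the para position, and the vinyl group made of C1 and C9. C9 is the methylene end of that vinyl group, three bonds away from O2. O2 carries C6, and C6 is tied to the terminal N5 by a triple bond.

Drawn as a reaction: `COC(=O)c1ccc([C@H:8]([CH:1]=[CH2:9])[O:2][C:6]#[N:5])cc1>>COC(=O)c1ccc(/[CH:8]=[CH:1]/[CH2:9][N:5]=[C:6]=[O:2])cc1`. N5-C9 forms and O2-C8 breaks. C8-C1 rises to a double bond, C1-C9 drops to a single bond, C6-O2 rises to a double bond, and C6-N5 drops from a triple to a double bond. At the transition state the reacting atoms form a ring of six atoms: O2, C8, C1, C9, N5 and C6.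

The fork lies in the geometry of the new double bond. One path ends in the E-alkene `COC(=O)c1ccc(/[CH:8]=[CH:1]/[CH2:9][N:5]=[C:6]=[O:2])cc1`. The other ends in the Z-alkene `COC(=O)c1ccc(/[CH:8]=[CH:1]\[CH2:9][N:5]=[C:6]=[O:2])cc1`, and it is drawn from `[CH2:9]=[CH:1][C@@H:8]([O:2][C:6]#[N:5])c1ccc(C(=O)OC)cc1`, with the opposite configuration at C8. The two reactant drawings are mirror images, and either enantiomer can take either path. The bonds that change are the same on both. I call them the E-alkene path and the Z-alkene path.

From the structures alone, what should separate them? The forecaster pictured the aryl group on C8 pseudo-equatorial on the E-alkene path. It pictured the same group pseudo-axial on the Z-alkene path. The forecaster reasoned that this axial placing would cost energy with no electronic gain to offset it. The forecaster assumed that the ester would influence both paths equally. The forecaster reasoned that any barrier difference would come from the transition state alone. The forecaster expected that the E-alkene path would have the lower barrier. It also guessed a size for the gap from the penalty for forcing an aryl group axial.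

Unless something else is named, an energy here is an electronic energy at ωB97M-V/def2-TZVP on geometries from B3LYP-D3(BJ)/def2-SVP in the gas phase, and a barrier is counted from the reactant at its lowest located minimum. The blind forecast that the E-alkene path would have the lower barrier holds: the barrier in electronic energy above the reactant at its lowest located minimum at ωB97M-V/def2-TZVP//B3LYP-D3(BJ)/def2-SVP in the gas phase on the E-alkene path, 15.2 kcal/mol, is lower than that on the Z-alkene path, 18.1 kcal/mol. As for the size of the separation, the blind forecast of 3.0 kcal/mol for the gap by which the E-alkene path would lie below the other, both barriers taken in electronic energy above the reactant at its lowest located minimum at ωB97M-V/def2-TZVP//B3LYP-D3(BJ)/def2-SVP in the gas phase, came out 0.1 kcal/mol too large, which counts as a hit.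

In the calculation, the E-alkene path is favoured over the Z-alkene path, of the paths computed. Stated as one number, the barrier in electronic energy above the reactant at its lowest located minimum at ωB97M-V/def2-TZVP//B3LYP-D3(BJ)/def2-SVP in the gas phase of the Z-alkene path lies 2.9 kcal/mol above that of the E-alkene path.

For the transition states themselves I need a convention: by bond order is meant the Wiberg bond order in the IAO basis, by charge the IAO charge, at B3LYP-D3(BJ)/def2-SVP. Placing them along the path, the transition state is early in both paths. Bond by bond, at the E-alkene transition state, N5-C9 is less advanced than O2-C8. Turning to the other structure, O2-C8 is further along than N5-C9 at the Z-alkene transition state. Setting the two structures next to each other, the two paths are about the same in the share of its change in bond order that N5-C9 has made, the share of its change in bond order that O2-C8 has made, the charge on N5, the charge on O2, the charge on C8 and the charge on C9, all at the transition state.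

Past the saddle point come the two products, and the reaction energy in electronic energy between the separate, relaxed molecules of the two sides at ωB97M-V/def2-TZVP//B3LYP-D3(BJ)/def2-SVP in the gas phase on the E-alkene path, -29.1 kcal/mol, is lower than that on the Z-alkene path, -27.6 kcal/mol. Last, for comparison with the barriers above, the barrier in electronic energy above the reactant at its lowest located minimum at B3LYP-D3(BJ)/def2-SVP in the gas phase on the Z-alkene path, 12.2 kcal/mol, is higher than that on the E-alkene path, 9.7 kcal/mol.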